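At the reactant end of the path no bond has started to change, and the two partners have the connectivity of the left side of the drawn reaction: `C=C/[CH:1]=[N+:7](/C)[CH2-:8].CO[C:9]#[C:2]C>>C=C[C@@H:1]1[N:7](C)[CH2:8][C:2](C)=[C:9]1OC`. As drawn, from left to right, this step is a 1,3-dipolar cycloaddition of an azomethine ylide to an alkyne. In `C=C/[CH:1]=[N+:7](/C)[CH2-:8]` the chain runs from a terminal vinyl group to C1, which bears one hydrogen and is drawn double-bonded to N7. N7 bears a methyl group and the formal positive charge, and it is joined to C8, a methylene end with the formal negative charge. In `CO[C:9]#[C:2]C` the triple bond C9-C2 carries a methoxy group on C9 and a methyl group on C2.

Reading the product `C=C[C@@H:1]1[N:7](C)[CH2:8][C:2](C)=[C:9]1OC` against these two structures gives the bonds that must change. C1-C9 forms and C8-C2 forms, so two new carbon-carbon bonds join the partners. The product holds a ring of five atoms: C1, N7, C8, C2 and C9. In it C1-N7 drops to a single bond, and C9-C2 is drawn as a double bond that still carries the methoxy and methyl groups. N7 is bonded to C1, C8 and its methyl group, and the formal charges of N7 and C8 are gone as drawn.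

The level is B3LYP-D3(BJ)/def2-SVP in the gas phase, the energies are given in electronic energy and a barrier is counted from the complex of the two partners, unless something else is named. Here bond orders are Wiberg bond orders in the IAO basis and charges are IAO charges. The drawn structures leave open where the transition state lies, how high the climb to it is and how far the forming bonds have come there.

Where on the path does the transition state lie? The transition state comes at 29% of the stretch of the path in which the bonds change. The atoms to look at are the two pairs that must bond: C1 with C9, the alkyne carbon bearing the methoxy group, and C8 with C2, the alkyne carbon bearing the methyl group. In the calculation, at 26% of the stretch of the path in which the bonds change, the electronic energy at B3LYP-D3(BJ)/def2-SVP in the gas phase is 9.2 kcal/mol above the complex of the two partners, with C1-C9 at 2.46 Å (bond order 0.16), C8-C2 at 2.55 Å (0.17).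

How high is the climb from the complex of the two partners? The climb comes out as a barrier that comes to 9.2 kcal/mol above the complex of the two partners, in electronic energy at B3LYP-D3(BJ)/def2-SVP in the gas phase, and beside it stands a barrier that comes to 9.0 kcal/mol above the complex of the two partners, in electronic energy at ωB97M-V/def2-TZVP//B3LYP-D3(BJ)/def2-SVP in the gas phase.

How far have the two forming bonds come at the transition state? At the transition state the two forming bonds stand, on average, at 20% of their change in bond order; under 40% counts as early and over 60% as late, so it is early; the per cent of the stretch measures something else, the place on the way. The path has a single stage.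

Past the transition state, the bonds to read are again C1-C9 and C8-C2. Computed, at 97% of the stretch of the path in which the bonds change, the electronic energy at B3LYP-D3(BJ)/def2-SVP in the gas phase is 54.9 kcal/mol below the complex of the two partners, with C1-C9 at 1.61 Å (bond order 0.91), C8-C2 at 1.63 Å (0.94). From the point at 97% of that stretch the energy has 19.7 kcal/mol yet to fall to the minimum at the product end of the path. For the step, the calculation gives a reaction energy that comes to -74.6 kcal/mol between the minima at the two ends of the path, in electronic energy at B3LYP-D3(BJ)/def2-SVP in the gas phase.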